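`CC(C)O[C:3](/[CH:5]=[N:1]/C)=[C:7](\C)[CH3:8]`

Start with what the drawing shows. An isopropoxy group sits on C3, and C3 is joined to C5 and to C7. C7 bears two methyl groups, and one of them, C8, carries H8. C5 is double-bonded to N1, which bears a methyl group of its own. The step as drawn is `CC(C)O[C:3](/[CH:5]=[N:1]/C)=[C:7](\C)[CH3:8]>>CC(C)O/[C:3](=[CH:5]/[NH:1]C)[C:7](C)=[CH2:8]`.

The step drawn here, read from left to right, is a [1,5] sigmatropic shift of hydrogen from a methyl group, cis to the imine carbon and facing the lone pair of nitrogen, to the nitrogen of a 1-azadiene, giving a dienamine.

What has to change? The H8-N1 bond forms and the H8-C8 bond breaks. C7-C3 and C5-N1 each drop to a single bond, while C8-C7 and C3-C5 each rise to a double bond.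

What might such a step cost? The forecaster reasoned that a hydrocarbon diene would pay for flattening the cyclic array and for stretching the carbon-hydrogen bond. It argued that nitrogen at the receiving end should lower that cost somewhat. The nitrogen lone pair and the more polar new bond should help the migrating hydrogen. The forecaster mistakenly held that the isopropoxy group would make the nitrogen end more basic by donating electron density into the chain, but from C3 that donation goes to C7 and not to N1. The forecaster concluded that the barrier would lie somewhat below the hydrocarbon case.

And the balance of the step? Turning an imine into an enamine should be mildly uphill. Replacing the tetrasubstituted, alkoxy-bearing alkene with a terminal methylene should cost stability as well. The extended conjugation of amine, diene and ether should work against this. The forecaster concluded that the product would lie slightly above the reactant.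

What does a barrier mean here? Energies are given in electronic energy at ωB97M-V/def2-TZVP//B3LYP-D3(BJ)/def2-SVP in the gas phase and a barrier is counted from the reactant at its lowest located minimum, unless something else is named.

How high is the saddle point, then? The calculation gives a 32.5 kcal/mol barrier at ωB97M-V/def2-TZVP//B3LYP-D3(BJ)/def2-SVP in the gas phase, in electronic energy, above the reactant at its lowest located minimum. The blind forecast of 31.0 kcal/mol for the barrier in electronic energy above the reactant at its lowest located minimum at ωB97M-V/def2-TZVP//B3LYP-D3(BJ)/def2-SVP in the gas phase came out 1.5 kcal/mol too low, which counts as a hit.

Is electronic energy the right kind to quote? With zero-point energy included, the saddle point stands at a 29.8 kcal/mol barrier at ωB97M-V/def2-TZVP//B3LYP-D3(BJ)/def2-SVP in the gas phase, in electronic energy with zero-point energy, above the reactant at its lowest located minimum. Enthalpy brings a 29.2 kcal/mol barrier at ωB97M-V/def2-TZVP//B3LYP-D3(BJ)/def2-SVP in the gas phase, in enthalpy, above the reactant at its lowest located minimum. Free energy with harmonic vibrations yields a 30.7 kcal/mol barrier at ωB97M-V/def2-TZVP//B3LYP-D3(BJ)/def2-SVP in the gas phase, in free energy (harmonic, 1 atm), above the reactant at its lowest located minimum.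

Can soft vibrations be trusted as harmonic? The treatment of low modes after Grimme gives each vibration an entropy between that of a harmonic oscillator and that of a free rotor, the softer the vibration the closer to the rotor, and it keeps zero-point energy and enthalpy harmonic. Treated that way, the free energy shows a 30.6 kcal/mol barrier at ωB97M-V/def2-TZVP//B3LYP-D3(BJ)/def2-SVP in the gas phase, in free energy (low modes after Grimme, 1 atm), above the reactant at its lowest located minimum.

Does the standard state matter? For the other standard state, the harmonic treatment gives a 30.7 kcal/mol barrier at ωB97M-V/def2-TZVP//B3LYP-D3(BJ)/def2-SVP in the gas phase, in free energy (harmonic, 1 M), above the reactant at its lowest located minimum. The low-mode treatment gives a 30.6 kcal/mol barrier at ωB97M-V/def2-TZVP//B3LYP-D3(BJ)/def2-SVP in the gas phase, in free energy (low modes after Grimme, 1 M), above the reactant at its lowest located minimum.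

From where is all this counted? Each barrier so far starts at the reactant's lowest minimum. The minimum at the reactant end of the path is a second starting point, and counted from it the calculation has a 30.1 kcal/mol barrier at ωB97M-V/def2-TZVP//B3LYP-D3(BJ)/def2-SVP in the gas phase, in electronic energy, above the minimum at the reactant end of the path.

Where does the step lead? The path shows a reaction energy of 5.5 kcal/mol at ωB97M-V/def2-TZVP//B3LYP-D3(BJ)/def2-SVP in the gas phase, in electronic energy, between the minima at the two ends of the path. The path also shows a reaction energy of 5.1 kcal/mol at B3LYP-D3(BJ)/def2-SVP in the gas phase, in electronic energy, between the minima at the two ends of the path. The step shows a reaction energy of 7.7 kcal/mol at ωB97M-V/def2-TZVP//B3LYP-D3(BJ)/def2-SVP in the gas phase, in electronic energy, between the reactant and the product, each at its lowest located minimum. The blind forecast of 3.0 kcal/mol for the reaction energy in electronic energy between the reactant and the product, each at its lowest located minimum at ωB97M-V/def2-TZVP//B3LYP-D3(BJ)/def2-SVP in the gas phase came out 4.7 kcal/mol too low.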